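How high is the barrier of `Fc1ccc([C:9]#[N+:1][O-:6])cc1.Cl[CH:7]=[CH2:3]>>Fc1ccc([C:9]2=[N:1][O:6][CH2:3][C@@H:7]2Cl)cc1`, and which number do I quote for it?

Start with the bonds. C9-C7 forms and O6-C3 forms, so two new bonds have to be made. No bond is drawn as breaking outright: C7-C3 drops to a single bond, and C9-N1 goes from a triple bond to a double bond. The atoms C9, N1, O6, C3 and C7 end up in a ring of five atoms, with the chlorine on C7 and the fluorinated benzene ring on C9. As drawn, from left to right, this step is a 1,3-dipolar cycloaddition of a nitrile oxide to an alkene.

One saddle point connects these two ends, and yet it can be quoted as several numbers. Which kind of energy is meant? From where is it counted?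

Let us fix a reference. The level is ωB97M-V/def2-TZVP//B3LYP-D3(BJ)/def2-SVP in the gas phase, the energies are given in electronic energy and a barrier is counted from the separated molecules, unless something else is named. On that footing the saddle point carries a barrier of 15.5 kcal/mol at ωB97M-V/def2-TZVP//B3LYP-D3(BJ)/def2-SVP in the gas phase, in electronic energy, above the separated molecules.

Now take the kinds of energy one at a time. Next in line comes a barrier of 16.4 kcal/mol at ωB97M-V/def2-TZVP//B3LYP-D3(BJ)/def2-SVP in the gas phase, in electronic energy with zero-point energy, above the separated molecules. The enthalpy of activation is the enthalpy of the transition state minus that of the reactants, which is the electronic energy difference corrected for zero-point and thermal energy. Enthalpy brings a barrier of 15.8 kcal/mol at ωB97M-V/def2-TZVP//B3LYP-D3(BJ)/def2-SVP in the gas phase, in enthalpy, above the separated molecules. Free energy brings a barrier of 28.6 kcal/mol at ωB97M-V/def2-TZVP//B3LYP-D3(BJ)/def2-SVP in the gas phase, in free energy (harmonic, 1 atm), above the separated molecules. A different treatment of the low modes brings a barrier of 29.0 kcal/mol at ωB97M-V/def2-TZVP//B3LYP-D3(BJ)/def2-SVP in the gas phase, in free energy (low modes after Grimme, 1 atm), above the separated molecules. A different standard state brings a barrier of 26.7 kcal/mol at ωB97M-V/def2-TZVP//B3LYP-D3(BJ)/def2-SVP in the gas phase, in free energy (harmonic, 1 M), above the separated molecules. Both changes at once bring a barrier of 27.1 kcal/mol at ωB97M-V/def2-TZVP//B3LYP-D3(BJ)/def2-SVP in the gas phase, in free energy (low modes after Grimme, 1 M), above the separated molecules.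

That leaves the starting point. The separated molecules are one zero, and the complex of the two partners is another. From the complex, the saddle point carries a barrier of 19.8 kcal/mol at ωB97M-V/def2-TZVP//B3LYP-D3(BJ)/def2-SVP in the gas phase, in electronic energy, above the complex of the two partners. The same complex also carries a barrier of 21.9 kcal/mol at ωB97M-V/def2-TZVP//B3LYP-D3(BJ)/def2-SVP in the gas phase, in free energy (low modes after Grimme, 1 M), above the complex of the two partners.

How far apart do the two zeros lie? Counted from the complex of the two partners the barrier in electronic energy at B3LYP-D3(BJ)/def2-SVP in the gas phase is 7.1 kcal/mol higher than counted from the separated molecules. Keep basis-set superposition in mind: with a double-zeta basis, partners that sit close use each other's basis functions, so the complex and the saddle point both come out a few kcal/mol too low relative to the separated molecules.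

Where does the step lead? The step has a reaction energy of -36.4 kcal/mol at B3LYP-D3(BJ)/def2-SVP in the gas phase, in electronic energy, between the minima at the two ends of the path. The path has a reaction energy of -44.4 kcal/mol at ωB97M-V/def2-TZVP//B3LYP-D3(BJ)/def2-SVP in the gas phase, in electronic energy, between the minima at the two ends of the path.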